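The question is how high the barrier of `C#[C:1][C:8](=O)C/[CH:5]=[C:6](/C)O>>C#[C:1][C@:6](C)(O)[C@@H:5]1C[C:8]1=O` is, how long the changing bonds are at the transition state, and where on the path that transition state lies.

The forecaster pictured a migration of the alkynyl group across the C6-C5 double bond, with the enol acting as the nucleophile toward C1. In the drawn reactant, C8 bears the carbonyl oxygen and is joined to C1 of the alkynyl group and to a methylene carbon, and that methylene carbon is joined to C5. C6 bears a methyl group and a hydroxyl group. In the drawn product, C8, C5 and the methylene carbon make up a three-membered ring, and C6 carries the alkynyl group. C8-C5 and C6-C1 form, C8-C1 breaks, and C6-C5 drops to a single bond.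

The forecaster reasoned that a linear triple bond could bridge two carbons in a three-center arrangement. The forecaster expected C1 to stand roughly midway between C8 and C6, with partial bonding to both. It reasoned that this bridged geometry would be reached only when the two partial bonds were similar in length and the new ring was only beginning to form. The forecaster concluded that the transition state should be central. It guessed that C8-C1 would be stretched beyond a normal single bond and that C6-C1 would be longer than C8-C1. The forecaster thought the hydroxyl and the methyl on C6 would help as C1 arrived, and that the carbonyl oxygen on C8 would take up the charge as C1 left. Closing a three-membered ring with a carbonyl inside it and breaking the bond from a carbonyl carbon to an alkyne carbon should still weigh on the barrier, with no catalyst or solvent to help.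

Now the energies. Energies are given in electronic energy at ωB97M-V/def2-TZVP//B3LYP-D3(BJ)/def2-SVP in the gas phase, unless something else is named, and a barrier is counted from the minimum at the reactant end of the path. For the step as a whole, the calculation arrives at a reaction energy in electronic energy between the minima at the two ends of the path at ωB97M-V/def2-TZVP//B3LYP-D3(BJ)/def2-SVP in the gas phase that comes to 24.5 kcal/mol. The climb to the saddle point is a barrier in electronic energy above the minimum at the reactant end of the path at ωB97M-V/def2-TZVP//B3LYP-D3(BJ)/def2-SVP in the gas phase that comes to 80.5 kcal/mol. The blind forecast of 38.0 kcal/mol for the barrier in electronic energy above the minimum at the reactant end of the path at ωB97M-V/def2-TZVP//B3LYP-D3(BJ)/def2-SVP in the gas phase was 42.5 kcal/mol too low.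

At the saddle point the reacting atoms C8, C1, C6 and C5 form a ring of four atoms. The breaking bond comes first in this account: the path opens with a C8-C1 distance of 1.47 Å at the reactant end of the path, and the optimised saddle point has a C8-C1 distance of 1.66 Å at the transition state. The forecast of 1.95 Å for C8-C1 was 0.29 Å too long. The forming bond on the migration terminus shows a C6-C1 distance of 1.83 Å, and the path closes with a C6-C1 distance of 1.48 Å at the product end of the path. The blind forecast of 2.15 Å for C6-C1 at the transition state was 0.32 Å too long. The ring closure has a C8-C5 distance of 1.62 Å, and the product carries a C8-C5 distance of 1.47 Å at the product end of the path. Set side by side, C6-C1 at the transition state, 1.83 Å, is longer than C8-C1, 1.66 Å, and C6-C1 at the transition state, 1.83 Å, is longer than C8-C5, 1.62 Å.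

What remains is the position of the saddle point on the path. Bond orders are Wiberg bond orders in the IAO basis and charges are IAO charges, at B3LYP-D3(BJ)/def2-SVP. The computed structure has C8-C5 with a bond order of 0.71 at the transition state, C6-C1 with a bond order of 0.53 and C8-C1 with a bond order of 0.67. The enol carbons are linked by C6-C5 with a bond order of 1.05. Measured against the ends of the path, C8-C5 has covered 74% of the way to its product bond order, and C6-C1 has covered 53% of the way to its product bond order. C8-C1 has covered 35% of the way to its product bond order. The new ring, closed by C8-C5, is further formed at the transition state than the forecaster expected. At the transition state, C8-C5 is further along than C8-C1, and C6-C1 is further along than C8-C1 at the transition state. Along the path C8-C5 changes before C8-C1, and along the path the bonds change in one stage. The three forming and breaking bonds have made 54% of their change in bond order on average at the transition state, with a synchronicity of 0.82 at the transition state. The blind forecast that the transition state would be central holds: the saddle point is central.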